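`C/[N:3]=[CH:9]/[C:1](C1CCC1)=[C:7](C)[CH3:6]>>C[NH:3]/[CH:9]=[C:1](/C1CCC1)[C:7](C)=[CH2:6]`

`CC(=O)O[C:1](/[CH:9]=[N:3]/C)=[C:7](C)[CH3:6]>>CC(=O)O/[C:1](=[CH:9]/[NH:3]C)[C:7](C)=[CH2:6]`

The pair shown is made of two reactions of a single class: each time, from left to right as drawn, a [1,5] sigmatropic shift of hydrogen from a methyl group, cis to the imine carbon and facing the lone pair of nitrogen, to the nitrogen of a 1-azadiene, giving a dienamine.

The single change between the two structures is the group on C1: the cyclobutyl member carries a cyclobutyl ring there, bound through a ring carbon, and the acetoxy member carries an acetoxy group, bound through its ester oxygen. On the left-hand side of each reaction stands an imine with its carbon, C9, joined to C1, one carbon of an alkene. The other alkene carbon, C7, bears the methyl carbon C6, and H6 is one of the hydrogens of that methyl group. On the right-hand side stands the dienamine, with the former H6 on N3 and C6 as a methylene end. The two reactions are the same in their bond changes. The H6-N3 bond is new on the right-hand side, and the H6-C6 bond is gone. C6-C7 rises to a double bond and C1-C9 rises to a double bond, while C7-C1 drops to a single bond and C9-N3 drops to a single bond. On both sides of both reactions the changed group sits directly on C1, an atom with two of these bonds, C7-C1 and C1-C9. C1 stands two bonds from N3 and two bonds from C6, the atoms that hold H6 on the two sides.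

Both reaction energies are defined alike: the difference between the reactant and the product, each at its lowest located minimum, with the left-hand side subtracted; two reaction energies within 1.0 kcal/mol of each other are too close to call; otherwise the more negative one is named as the lower; the structures of reactants and products were optimised once, in the gas phase, and both media use them; neither the kind of energy nor the level changes: each number is an electronic reaction energy at B3LYP-D3(BJ)/def2-SVP. The cyclobutyl member's reaction energy in the gas phase amounts to 1.5 kcal/mol, the acetoxy member's to 5.0 kcal/mol: the cyclobutyl member is lower in reaction energy by 3.5 kcal/mol. Taken in a conductor-like polarizable continuum model of acetonitrile, the reaction energy is 1.1 kcal/mol in the cyclobutyl member's case and 4.0 kcal/mol in the acetoxy member's; the two differ by 2.9 kcal/mol, with the cyclobutyl member the lower. Subtracting the cyclobutyl member's reaction energy from the acetoxy member's gives the energy of a formal exchange: the acetoxy member's reaction forwards, the cyclobutyl member's backwards. The step from the gas phase to the conductor-like model of acetonitrile changes the reaction energy of the cyclobutyl member by -0.4 kcal/mol and that of the acetoxy member by -1.0 kcal/mol; with its sign, the difference is +3.5 kcal/mol before and +2.9 kcal/mol after the change, 0.6 kcal/mol apart. Within the class (146 counted pairs from 120 reactions), the median shift of a reaction energy is 0.7 kcal/mol in size, the median change of a difference 0.9 kcal/mol; eight in ten differences change by 1.9 kcal/mol or less; a lower member can be named in the gas phase in 95 pairs: in the conductor-like model of acetonitrile the same member is lower in 87, the other in none, and the call is too close in 8; this pair is one of the pairs counted for the class. Given a further pair from this class, take the difference as it stands in the gas phase and use that value in the conductor-like model of acetonitrile: eight pairs out of ten stay within 1.9 kcal/mol; the lower member stays the lower in 87 of 95 pairs that can be ranked; in this class one reaction energy alone shifts no more than a difference changes: 0.7 kcal/mol against 0.9 kcal/mol in the median; agreement between the two settings is counted; the accuracy of the continuum model is a separate matter. This pair's own difference changes by 0.6 kcal/mol between the two settings, within the rule's 1.9 kcal/mol; the cyclobutyl member stays the lower member, in the gas phase and in the conductor-like model of acetonitrile.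

How often such an estimate holds was counted on some computed cases of the class; for further cases it may hold less often.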